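A forecaster working blind had the drawn structures, the bonds that change, the level and the medium in front of it, and no number of the calculation. The step as drawn is `CC(C)O[C:7]1=[CH:8][S:3][C:9](C)(C)[CH:2]=[CH:4]1>>CC(C)O/[C:7]([CH:8]=[S:3])=[CH:4]/[CH:2]=[C:9](C)C`. As drawn, from left to right, this step is a six-electron ring opening of a 2H-thiopyran, in which the bond from sulfur to the saturated ring carbon breaks, to an open-chain thiocarbonyl compound with a cis middle double bond.

The ring holds six atoms: S3, C8, C7, C4, C2 and C9. S3 is bonded to C8 and C9. C9 carries two methyl groups, and C7 carries an isopropoxy group. The ring has its double bonds at C7-C8 and C2-C4. On the way to the open chain S3-C9 breaks, C7-C8 and C2-C4 drop to single bonds, and S3-C8, C9-C2 and C4-C7 rise to double bonds.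

The forecaster reasoned that a carbon-sulfur bond is long and soft, and that it should cost less to break than the carbon-oxygen bond of an oxygen analogue. The forecaster thought that the two methyl groups would help by stabilising the new alkene at C9. It reasoned that the isopropoxy group would steady the open chain and partly the transition state as well. The forecaster judged a thiocarbonyl to be a weak double bond, and it concluded that the ring should stay the more stable isomer. The forecaster inferred a figure for the barrier from these points. The forecaster expected S3-C9 to be stretched at the transition state but still in clear contact, because overlap should be needed at both C9 and S3. It reasoned that the opening would be somewhat uphill and that the breaking bond would be largely gone while the new double bonds would be only part made. The forecaster concluded that the transition state would stand in the middle of the path.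

Here the level is ωB97M-V/def2-TZVP//B3LYP-D3(BJ)/def2-SVP in the gas phase, energies are told in free energy (harmonic, 1 M) and a barrier is measured from the reactant at its lowest located minimum, save where something else is named. Across the two ends of the step the calculation gives a 17.5 kcal/mol reaction energy between the reactant and the product, each at its lowest located minimum, in free energy (harmonic, 1 M) at ωB97M-V/def2-TZVP//B3LYP-D3(BJ)/def2-SVP in the gas phase. The climb from ring to open chain comes out as a 31.8 kcal/mol barrier above the reactant at its lowest located minimum, in free energy (harmonic, 1 M) at ωB97M-V/def2-TZVP//B3LYP-D3(BJ)/def2-SVP in the gas phase. The blind forecast of 27.0 kcal/mol for the barrier in free energy (harmonic, 1 M) above the reactant at its lowest located minimum at ωB97M-V/def2-TZVP//B3LYP-D3(BJ)/def2-SVP in the gas phase was 4.8 kcal/mol too low.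

Now for the bond that has to go. The optimised geometries have S3-C9 measuring 1.86 Å at the reactant end of the path and S3-C9 measuring 2.56 Å at the transition state. The forecast of 2.35 Å for S3-C9 was 0.21 Å too short.

Charges are IAO charges and bond orders are Wiberg bond orders in the IAO basis, at B3LYP-D3(BJ)/def2-SVP. The sulfur atom carries 0.16 e on S3 at the reactant end of the path and -0.05 e on S3 at the transition state. Its partner carries -0.01 e on C9 at the reactant end of the path and 0.11 e on C9 at the transition state.

The bond that goes appears as S3-C9 with a bond order of 0.33. S3-C9 stands at 68% of its change in bond order. The other ring bonds come in as S3-C8 with a bond order of 1.52, C9-C2 with a bond order of 1.42 and C4-C7 with a bond order of 1.36. Beside these stand C2-C4 with a bond order of 1.39 and C7-C8 with a bond order of 1.33. Along the path the bonds change in one stage. On the position of the transition state, the blind forecast that the transition state would be central does not hold: this is a late transition state.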